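Notes to self: one nitrone, four alkenes, one position changed.

Start with the drawing. The dipole in every member is `COC(=O)C[N+:9](=[CH2:2])[O-:5]`. N9 stands in the middle of it, with the methylene end C2 on one side and the oxygen O5 on the other. N9 carries a formal plus charge and O5 a formal minus charge. N9 also bears a third substituent, a methylene arm that ends in the methyl ester group, and no atom of that arm takes part in the bond changes as drawn.

The alkene of the formyl member is `O=C[CH:8]=[CH2:6]`. C6 is a bare methylene end with two hydrogens. C8 holds one hydrogen and the group that varies. That puts the varied group directly on a reacting atom, the carbon that O5 has to reach, while the dipole stays identical throughout.

Here is the whole step for that member: `COC(=O)C[N+:9](=[CH2:2])[O-:5].O=C[CH:8]=[CH2:6]>>COC(=O)C[N:9]1[CH2:2][CH2:6][C@H:8](C=O)[O:5]1`. Two bonds form, C2-C6 and O5-C8. C2-N9 drops to a single bond. C6-C8 drops to a single bond as well. The product is a ring of five atoms, N9, C2, C6, C8 and O5, with O5 bonded to both N9 and C8, the ester arm still on N9, and the varied group still on C8. The same labels and the same two new bonds apply to all four members.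

The other three alkenes: `[CH2:6]=[CH:8]C(F)(F)F` in the trifluoromethyl member, `[CH2:6]=[CH:8][Se]C` in the methylseleno member and `[CH2:6]=[CH:8]OC` in the methoxy member. Their products are `COC(=O)C[N:9]1[CH2:2][CH2:6][C@H:8](C(F)(F)F)[O:5]1`, `COC(=O)C[N:9]1[CH2:2][CH2:6][C@H:8]([Se]C)[O:5]1` and `COC(=O)C[N:9]1[CH2:2][CH2:6][C@@H:8](OC)[O:5]1`, and the formyl product is `COC(=O)C[N:9]1[CH2:2][CH2:6][C@H:8](C=O)[O:5]1`. Now sort the groups by the atom bonded to C8. The formyl and trifluoromethyl members put a carbon there. In the formyl group that carbon has a double bond to oxygen, which places a second double bond right beside C6-C8. In the trifluoromethyl group that carbon bears three fluorines and has no double bond. The methylseleno and methoxy members put a heteroatom there, selenium in one and oxygen in the other, and each of those atoms bears a methyl group.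

Next, what a forecaster would say from these drawings alone. The forecaster reasoned that electronics would carry the ranking. The forecaster thought that the ester arm would make the nitrone a somewhat poorer donor but would leave it a good two-way partner. The forecaster expected that the formyl group would conjugate strongly with the alkene and would lower its acceptor level. That pairing with the dipole should give the lowest barrier of the four. The methoxy group was thought to be a strong donor that would stabilize positive character developing at C8. The forecaster judged that its barrier would be low as well but a little above the formyl one. Selenium should donate too, and its lone pair should overlap less well with the alkene than that of oxygen. The forecaster reasoned that the methylseleno member would sit just above the methoxy member. The trifluoromethyl group would withdraw only inductively and would leave C8 poorly stabilized. The forecaster expected that this member would have the highest barrier of the four.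

Time for numbers. Unless something else is named, an energy here is an electronic energy at ωB97M-V/def2-TZVP on geometries from B3LYP-D3(BJ)/def2-SVP in the gas phase and a barrier is counted from the separated molecules. Each member's transition state is the exo one; the endo paths are not compared here. Now the barriers themselves. The blind forecast that the barriers would rise in the order the formyl member, the methoxy member, the methylseleno member and the trifluoromethyl member does not hold: in rising order of the barrier in electronic energy above the separated molecules at ωB97M-V/def2-TZVP//B3LYP-D3(BJ)/def2-SVP in the gas phase: the formyl member, 7.2 kcal/mol; the trifluoromethyl member, 8.5 kcal/mol; the methylseleno member, 9.7 kcal/mol, and the methoxy member, 9.9 kcal/mol, about the same. Across the series the barriers cover a range of 2.7 kcal/mol between the lowest and the highest value of the barrier in electronic energy above the separated molecules at ωB97M-V/def2-TZVP//B3LYP-D3(BJ)/def2-SVP in the gas phase in the series.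

What else changes from member to member? Take one quantity at a time, beginning with the energy of the whole ring closure. In rising order of the reaction energy in electronic energy between the separate, relaxed molecules of the two sides at ωB97M-V/def2-TZVP//B3LYP-D3(BJ)/def2-SVP in the gas phase: the methoxy member, -41.6 kcal/mol; the trifluoromethyl member, -39.4 kcal/mol; the methylseleno member, -38.0 kcal/mol; the formyl member, -34.9 kcal/mol. Does the reaction energy go along with the barrier here?

Among the four members, in four of the five pairs that differ in both, the lower barrier in electronic energy above the separated molecules at ωB97M-V/def2-TZVP//B3LYP-D3(BJ)/def2-SVP in the gas phase goes with the higher reaction energy between the separate, relaxed molecules of the two sides, in the other one with the lower.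

Then the length of O5-C8 at the transition state. In rising order of the length of O5-C8 at the transition state: the trifluoromethyl member, 2.18 Å; the methylseleno member, 2.28 Å, and the methoxy member, 2.29 Å, about the same; the formyl member, 2.34 Å. Does that distance go along with the barrier?

Among the four members, in three of the five pairs that differ in both, the lower barrier in electronic energy above the separated molecules at ωB97M-V/def2-TZVP//B3LYP-D3(BJ)/def2-SVP in the gas phase goes with the longer O5-C8 distance at the transition state, in the other two with the shorter: the two do not go one way together.

Charges and bond orders come next: by bond order is meant the Wiberg bond order in the IAO basis, by charge the IAO charge, at B3LYP-D3(BJ)/def2-SVP. Begin at the alkene carbon that holds the varied group. In rising order of the charge on C8 at the transition state: the methylseleno member, -0.23 e; the formyl member, -0.17 e, and the trifluoromethyl member, -0.15 e, about the same; the methoxy member, 0.12 e. Does the charge on C8 go along with the barrier?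

Among the four members, in two of the four pairs that differ in both, the lower barrier in electronic energy above the separated molecules at ωB97M-V/def2-TZVP//B3LYP-D3(BJ)/def2-SVP in the gas phase goes with the more negative charge on C8 at the transition state, in the other two with the more positive: the two do not go one way together; in one further pair the barrier differs though that charge does not.

On to the remaining reacting atoms, starting with the alkene's methylene end. In rising order of the charge on C6 at the transition state: the methoxy member, -0.36 e; the methylseleno member, -0.31 e, and the trifluoromethyl member, -0.31 e, about the same; the formyl member, -0.27 e. The oxygen end of the dipole comes now. In rising order of the charge on O5 at the transition state: the methoxy member, -0.51 e; the methylseleno member, -0.47 e; the formyl member, -0.43 e, and the trifluoromethyl member, -0.43 e, about the same. The methylene end of the dipole is the last of the four atoms to check. At C2 the calculation has a charge of -0.18 e on C2 at the transition state of the formyl member and a charge of -0.18 e on C2 at the transition state of the trifluoromethyl member. Beside those stand a charge of -0.18 e on C2 at the transition state of the methylseleno member and a charge of -0.18 e on C2 at the transition state of the methoxy member.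

How far along is the path at the saddle point? The transition state is early in all four members. Bond by bond, the two formyl and trifluoromethyl entries go like this: on average the two forming bonds stand at 35% of their change in bond order at the transition state of the formyl member, and on average the two forming bonds stand at 34% of their change in bond order at the transition state of the trifluoromethyl member. For the two heteroatom groups, on average the two forming bonds stand at 36% of their change in bond order at the transition state of the methylseleno member, and on average the two forming bonds stand at 32% of their change in bond order at the transition state of the methoxy member.

Last quantity for these notes: how evenly the two bonds change. The two carbon-bound groups give a synchronicity of 0.72 at the transition state of the formyl member and a synchronicity of 0.88 at the transition state of the trifluoromethyl member. The selenium and oxygen groups give a synchronicity of 0.77 at the transition state of the methylseleno member and a synchronicity of 0.78 at the transition state of the methoxy member. The formyl member adds one particular of its own: at the transition state of the formyl member, O5-C8 is less advanced than C2-C6.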